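`COC(=O)C[C@@:9]1(C(F)(F)F)[CH2:7][C:3](=O)[O:2]1`

Look at the reactant and read off what sits around its ring. It is a four-membered ring of three carbons and one oxygen. Now take the labels in turn. The ring oxygen is O2, and it is bonded to two carbons, C3 and C9. C3 is a carbonyl carbon: it bears a doubly bonded oxygen of its own, and its other ring neighbour is C7. C7 is a ring methylene, with two hydrogens and no other group. What does C9 carry? It has two ring bonds, one to O2 and one to C7, and two groups: a trifluoromethyl group and a methylene that leads on to an ester group.

Here is the step as drawn: `COC(=O)C[C@@:9]1(C(F)(F)F)[CH2:7][C:3](=O)[O:2]1>>COC(=O)C[C:9](C(F)(F)F)=[O:2].O=[C:3]=[CH2:7]`. On the right you see two molecules, `COC(=O)C[C:9](=[O:2])C(F)(F)F` and `[CH2:7]=[C:3]=O`. One keeps C9 with both of its groups, now joined to O2. The other holds C3, C7 and the carbonyl oxygen of C3. As drawn, from left to right, this step is a [2+2] cycloreversion of a beta-lactone to a ketene and a carbonyl compound.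

Which bonds have to change? Two ring bonds break, C7-C9 and O2-C3. The other two ring bonds gain: C7-C3 rises to a double bond, and C9-O2 rises to a double bond. The ring is gone from the right-hand side.

That leaves two questions open. Where along the path does the transition state lie? And do the two breaking bonds change together or one after the other? Keep both in mind as we walk from the reactant end to the product end.

You need two conventions for the walk. The charges are IAO charges and the bond orders are of Wiberg's kind, in the IAO basis. Also, unless something else is named, an energy here is an electronic energy at B3LYP-D3(BJ)/def2-SVP in the gas phase, and a barrier is counted from the minimum at the reactant end of the path.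

Begin with the two ring bonds that must break, C7-C9 and O2-C3, and see where the atoms stand. In the calculation, at 1% of the stretch of the path in which the bonds change the electronic energy at B3LYP-D3(BJ)/def2-SVP in the gas phase is 16.8 kcal/mol above the minimum at the reactant end of the path, with C7-C9 at 1.55 Å (bond order 0.95), O2-C3 at 1.44 Å (0.93).

Now move on to the top of the climb and watch the same two bonds. Where is that top? The transition state comes at 56% of the stretch of the path in which the bonds change, and judged by how far the bond changes have come, the transition state is late. What do the two breaking bonds look like at that saddle point? The calculation finds that at 56% of the stretch of the path in which the bonds change the electronic energy at B3LYP-D3(BJ)/def2-SVP in the gas phase is 55.3 kcal/mol above the minimum at the reactant end of the path, with C7-C9 at 1.89 Å (bond order 0.52), O2-C3 at 2.20 Å (0.20). The computed step has a barrier in electronic energy above the minimum at the reactant end of the path at B3LYP-D3(BJ)/def2-SVP in the gas phase that comes to 55.3 kcal/mol. Beside it stands a barrier in electronic energy above the minimum at the reactant end of the path at ωB97M-V/def2-TZVP//B3LYP-D3(BJ)/def2-SVP in the gas phase that comes to 56.0 kcal/mol.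

So what about the second question, together or one after the other? Along the path the bonds change in one stage, and along the path O2-C3 changes before C7-C9. At what point of the stretch is each bond half changed? O2-C3 is half changed at 35% of the stretch of the path in which the bonds change, and C7-C9 is half changed at 58% of that stretch.

Now take C7-C9 and O2-C3 once more, where the stretch in which they change runs out. On the computed path, at 100% of the stretch of the path in which the bonds change the electronic energy at B3LYP-D3(BJ)/def2-SVP in the gas phase is 37.6 kcal/mol above the minimum at the reactant end of the path, with C7-C9 at 2.47 Å (bond order 0.09), O2-C3 at 2.66 Å (0.02). The point at 100% of that stretch is not the path's end: its energy stands 7.9 kcal/mol above the minimum at the product end of the path. The calculation gives a reaction energy of 29.7 kcal/mol in electronic energy between the minima at the two ends of the path at B3LYP-D3(BJ)/def2-SVP in the gas phase.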